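In `Br[c:2]1[cH:5][cH:4]o[cH:3]1` a five-membered ring holds one oxygen, flanked by C3 and C4. C2, the neighbour of C3, bears a bromine, and C5 bears only hydrogen. In `[CH2:1]=[C:7](Br)C(=O)OC` the double bond C7-C1 joins a carbon with a bromine and a methyl ester group, C7, to a plain methylene end, C1. In the product `COC(=O)[C@:7]1(Br)[CH2:1][C@@H:3]2O[C@H:4]1[CH:5]=[C:2]2Br` two carbon-carbon bonds are new: C4-C7 forms and C3-C1 forms. C5-C2 rises to a double bond, and C7-C1, C3-C2 and C5-C4 drop to single bonds. The result is a bicyclic ether bridged by the oxygen, reached through a ring of six reacting atoms in an exo arrangement, with the ester carbonyl s-cis to the C7-C1 double bond.

The forecaster reasoned that the ester group on C7 would pull electron density out of the alkene and let the oxygen-bearing ring donate into it. It reasoned that the ring would be a reluctant diene because its cyclic conjugation would have to be given up, and it expected the climb to stay below that of an alkene lacking such a group. For the energy balance the forecaster argued that two pi bonds would be exchanged for two sigma bonds at the cost of that ring stabilisation, so the step should release energy only to a limited degree.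

A convention is needed at this point: unless something else is named, an energy here is an electronic energy at ωB97M-V/def2-TZVP on geometries from B3LYP-D3(BJ)/def2-SVP in the gas phase, and a barrier is counted from the separated molecules. For this saddle point the calculation gives a 17.2 kcal/mol barrier in electronic energy above the separated molecules at ωB97M-V/def2-TZVP//B3LYP-D3(BJ)/def2-SVP in the gas phase. The blind forecast of 20.5 kcal/mol for the barrier in electronic energy above the separated molecules at ωB97M-V/def2-TZVP//B3LYP-D3(BJ)/def2-SVP in the gas phase came out 3.3 kcal/mol too high. The two sides of the step are separated by a -18.0 kcal/mol reaction energy in electronic energy between the separate, relaxed molecules of the two sides at ωB97M-V/def2-TZVP//B3LYP-D3(BJ)/def2-SVP in the gas phase. On that balance, the blind forecast of -13.0 kcal/mol for the reaction energy in electronic energy between the separate, relaxed molecules of the two sides at ωB97M-V/def2-TZVP//B3LYP-D3(BJ)/def2-SVP in the gas phase came out 5.0 kcal/mol too high.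

The same saddle point carries further numbers once the vibrations are counted. As a start, going from electronic energy to electronic energy with zero-point energy at B3LYP-D3(BJ)/def2-SVP in the gas phase raises the barrier, counted from the separated molecules, by 1.2 kcal/mol. With thermal terms, going from electronic energy to enthalpy at B3LYP-D3(BJ)/def2-SVP in the gas phase moves the barrier, counted from the separated molecules, by 0.8 kcal/mol, which counts as about the same. The free energy of activation is the difference in free energy between the saddle point and the starting molecules, the quantity that enters a rate expression. In the harmonic treatment, going from electronic energy to free energy (harmonic, 1 atm) at B3LYP-D3(BJ)/def2-SVP in the gas phase raises the barrier, counted from the separated molecules, by 14.7 kcal/mol. With the low modes handled after Grimme, the result is a 32.7 kcal/mol barrier in free energy (low modes after Grimme, 1 atm) above the separated molecules at ωB97M-V/def2-TZVP//B3LYP-D3(BJ)/def2-SVP in the gas phase. The standard state remains to be chosen, and the harmonic value then stands as a 30.0 kcal/mol barrier in free energy (harmonic, 1 M) above the separated molecules at ωB97M-V/def2-TZVP//B3LYP-D3(BJ)/def2-SVP in the gas phase.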